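`c1([CH2:5][N:6]([c:7]2cccc[c:2]2SCC)[C:1]([CH3:4])=[O:3])ccccc1`

The part that moves is C1-N6, the bond from the acetyl carbonyl carbon to the amide nitrogen, in this molecule: `c1([CH2:5][N:6]([c:7]2cccc[c:2]2SCC)[C:1]([CH3:4])=[O:3])ccccc1`. No bond forms or breaks: this is a turn about the carbon-nitrogen bond of an N-aryl amide. Besides the acetyl unit, N6 carries a benzyl group through its methylene carbon C5 and a benzene ring through C7. Behind the energies and structures stands the neural network potential OrbMol v2. That ring has an ethylsulfanyl group on C2, the ring carbon bonded to C7, which places the sulfur substituent ortho to the nitrogen. On the turning carbon C1 sit the carbonyl oxygen O3 and the methyl carbon C4.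

The drawing leaves several things open, my friend. Which neighbour of N6 shares the side of O3 at each end of the motion? How far does the carbonyl swing? What happens to the turning bond, to the other bonds on C1 and to the shape at N6 along the way? How does the ring on C7 sit throughout? What does the trip cost?

The side of O3 is held by C5 in the form it leaves and by C7 in the form it reaches. The torsion angle O3-C1-N6-C5 goes from about 0° in the form it leaves to 71° in the transition state and to about -175° in the form it reaches. In the form it leaves the dihedral angle O3-C1-N6-C7 is about -170°, at the transition state -66°, in the form it reaches about 0°. At the transition state C5 and C7 straddle the carbonyl plane and lean toward O3. C1-N6 comes to 1.44 Å in the transition structure, against 1.37 Å in the form it leaves and 1.37 Å in the form it reaches. C1-O3 runs from 1.22 Å in the form it leaves to 1.20 Å in the transition state and to 1.22 Å in the form it reaches. C1-C4 is 1.51 Å in the form it leaves, 1.50 Å at the transition state and 1.51 Å in the form it reaches. The total of the bond angles around N6 goes from 359° in the form it leaves to about 345° at the saddle and to 360° in the form it reaches. The twist about C7-N6 (zero when flat) moves from about 90° through about 90° at the saddle point to about 85°.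

Now for the energy profile of this turn. The potential was fitted to ωB97M-V with def2-TZVPD. The numbers follow from here. Energies are gas-phase electronic energy, measured from the first minimum. The path runs through a saddle point 19.2 kcal/mol above the start. The barrier rests on a single initial conformer. The end lies 4.7 kcal/mol above the start. The same saddle point gives a return barrier of 14.5 kcal/mol. Just one of the two ways over the top was followed.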